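How high is the barrier in `c1ccc([C:5]#[C:6][CH2:4][O:3][CH:9]=[CH2:1])cc1>>c1ccc([C:5]([CH2:1][CH:9]=[O:3])=[C:6]=[CH2:4])cc1`, and which bonds have to change on the way?

Start with the bonds that must be made and broken: C1-C5 forms, and O3-C4 breaks. Look at what that asks of the atoms. C1 is the methylene end of the vinyl group, joined by a double bond to C9. C5 is the alkyne carbon that carries the phenyl ring. In the reactant these two atoms are linked through the chain C1, C9, O3, C4, C6, C5, so the new bond joins the two ends of that chain. O3 is the ether oxygen, bonded to C9 on one side and to the methylene carbon C4 on the other. With O3-C4 broken, O3 is attached to C9 alone.

Now go along the chain and count bonds at each atom. O3 has one neighbour left, so C9-O3 rises to a double bond, and C9, with its hydrogen and C1, becomes the carbon of an aldehyde. C1-C9 drops to a single bond. C1 then bears its two hydrogens, C9 and C5. At the other end of the chain, C4 keeps its two hydrogens and has lost O3, so C4-C6 rises to a double bond. C6-C5, a triple bond in the reactant, is a double bond in the product, and C5 bears C1 and the phenyl ring as well. C6 therefore carries two double bonds, and C4, C6 and C5 make up an allene. The phenyl ring takes part in none of these changes as drawn. All of this happens in the same step, and at the transition state the reacting atoms C1, C9, O3, C4, C6 and C5 form a ring of six atoms.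

No structure was relaxed in a solvent: each number there rests on single points at the gas-phase geometries and is set against the gas phase; energies are electronic, at B3LYP-D3(BJ)/def2-SVP, the barrier counted from the minimum at the reactant end of the path; 0.5 kcal/mol or less counts as about the same. The calculation finds a barrier of 28.1 kcal/mol in the gas phase. With the conductor-like model, acetonitrile raises the barrier by 0.4 kcal/mol; toluene raises it by 0.2 kcal/mol: both count as about the same as in the gas phase. With SMD, acetonitrile raises the barrier by 0.8 kcal/mol; toluene raises it by 0.3 kcal/mol: the second counts as about the same as in the gas phase. Which of the two continuum models is used, the conductor-like one or SMD, moves the barrier by no more than 0.5 kcal/mol for either solvent. Charges are IAO charges. The labelled atoms are the vinyl carbons C1 and C9, the oxygen O3, the methylene carbon C4 and the alkyne carbons C6 and C5; at them C1-C5 forms, O3-C4 breaks, C9-O3 rises to a double bond, C1-C9 drops to a single bond, C4-C6 rises to a double bond, and C6-C5 goes from a triple to a double bond. Signs aside, the labelled atoms bear 0.13 e more charge at the transition state than at the reactant end of the path. In every 100 steps computed alike whose labelled atoms bear over 0.10 e more charge, signs aside, at the transition state, acetonitrile in the conductor-like model lowers the barrier in 64, raises it in 15 and leaves it about the same in 21: this step belongs to the 21 with about the same barrier; in SMD acetonitrile raises this step's barrier.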